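Both reactions move two hydrogens from an amino alcohol to acetonitrile, `C[C:9]#[N:7]`. In `N[CH2:1][OH:5]` the carbon C1 carries the amino group, the hydroxyl oxygen O5 and the hydrogen H1. C1-H1 breaks and H1-C9 forms, O5-H5 breaks and H5-N7 forms, and the reacting atoms make a ring of six atoms at the transition state. In the other member, `CC(=O)[CH:1](N)[OH:5]`, an acetyl group stands on C1 where the plain compound has a further hydrogen. The change therefore sits directly on an atom that gives up a bond.

The forecaster reasoned that the barrier would depend on how readily C1 releases H1 together with its electron pair. It reasoned that the acetyl group would pull electron density away from this bond and would destabilise positive charge developing on C1. The forecaster thought that an added contact of the acetyl oxygen in the starting complex would stabilise the point from which the barrier is counted. From the structures it expected the hydrogen member to have the lower barrier and also guessed a size for the gap between the two.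

For the energies, the level is ωB97M-V/def2-TZVP//B3LYP-D3(BJ)/def2-SVP in the gas phase and the energies are given in electronic energy, unless something else is named; a barrier is counted from the complex of the two partners. As to which member it is, the blind forecast that the hydrogen member would have the lower barrier does not hold: the barrier in electronic energy above the complex of the two partners at ωB97M-V/def2-TZVP//B3LYP-D3(BJ)/def2-SVP in the gas phase for the acetyl member, 40.3 kcal/mol, is lower than that for the hydrogen member, 43.4 kcal/mol. The barrier in electronic energy above the complex of the two partners at ωB97M-V/def2-TZVP//B3LYP-D3(BJ)/def2-SVP in the gas phase of the acetyl member lies 3.1 kcal/mol below that of the hydrogen member. On the size of the difference, the blind forecast of 3.0 kcal/mol for the gap by which the hydrogen member would lie below the other, both barriers taken in electronic energy above the complex of the two partners at ωB97M-V/def2-TZVP//B3LYP-D3(BJ)/def2-SVP in the gas phase, came out 6.1 kcal/mol too large.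

The acetyl group stands on C1. The bond to ask about next is C1-H1, and for what follows by bond order is meant the Wiberg bond order in the IAO basis, at B3LYP-D3(BJ)/def2-SVP. In the calculation, at the transition state of the hydrogen member, H1-C9, H5-N7, C1-H1 and O5-H5 are about equally far along. For the substituted compound, C1-H1 and C9-H1 are about equally far along at the transition state of the acetyl member, and C1-H1 is further along than O5-H5 at the transition state of the acetyl member. For the carbon end of the nitrile, H1-C9 at the transition state of the hydrogen member, 1.37 Å, and C9-H1 at the transition state of the acetyl member, 1.37 Å, are about the same. The proton H5 travels between O5 and N7: O5-H5 at the transition state of the acetyl member, 1.11 Å, is shorter than that bond at the transition state of the hydrogen member, 1.16 Å, and H5-N7 at the transition state of the hydrogen member, 1.32 Å, is shorter than N7-H5 at the transition state of the acetyl member, 1.39 Å. On the evenness of the four changes, the synchronicity at the transition state of the hydrogen member, 0.98, is larger than that at the transition state of the acetyl member, 0.87. For the overall progress, the mean share of their change in bond order that the four forming and breaking bonds have made at the transition state of the hydrogen member, 46%, and that at the transition state of the acetyl member, 42%, are about the same, and the transition state is central in both members. At the end of the step, the reaction energy in electronic energy between the minima at the two ends of the path at ωB97M-V/def2-TZVP//B3LYP-D3(BJ)/def2-SVP in the gas phase for the hydrogen member, -9.7 kcal/mol, is lower than that for the acetyl member, -6.8 kcal/mol.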